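In `[H]/N=[C:1](\C)[CH2:9][N:7]=[O:2]` the carbon C1 carries a methyl group and an imine nitrogen with its hydrogen. Its third neighbour is the methylene carbon C9, and C9 also bears N7, which is double-bonded to O2. The drawn product is `[H]/N=[C:1](\C)[N+:7]([O-:2])=[CH2:9]`.

What changes between the two drawings? The group around C1 shifts from C9 to N7: C9-C1 breaks and C1-N7 forms. N7-O2 drops to a single bond and C9-N7 rises to a double bond, with a formal positive charge on N7 and a formal negative charge on O2. At the saddle point, three of the four labelled atoms form a ring, and a bond that changes lies outside it.

The saddle point and the minima on both sides were optimised at B3LYP-D3(BJ)/def2-SVP, and each other level is a single point on those geometries. How high is the barrier for this shift, and how far does its value differ from level to level? The level is B3LYP-D3(BJ)/def2-SVP in the gas phase and the energies are given in electronic energy, unless something else is named; a barrier is counted from the minimum at the reactant end of the path. On the optimised structures the calculation finds a barrier in electronic energy above the minimum at the reactant end of the path at B3LYP-D3(BJ)/def2-SVP in the gas phase that comes to 44.8 kcal/mol.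

What do the single points give for the barrier? Taking the levels in turn, the first single point comes out with a barrier in electronic energy above the minimum at the reactant end of the path at M06-2X/def2-TZVP//B3LYP-D3(BJ)/def2-SVP in the gas phase that comes to 46.8 kcal/mol. The second brings a barrier in electronic energy above the minimum at the reactant end of the path at ωB97M-V/def2-TZVP//B3LYP-D3(BJ)/def2-SVP in the gas phase that comes to 48.5 kcal/mol.

And how do the two ends of the path lie relative to each other? The optimised structures yield a reaction energy in electronic energy between the minima at the two ends of the path at B3LYP-D3(BJ)/def2-SVP in the gas phase that comes to -7.8 kcal/mol. The first single point brings a reaction energy in electronic energy between the minima at the two ends of the path at M06-2X/def2-TZVP//B3LYP-D3(BJ)/def2-SVP in the gas phase that comes to -5.1 kcal/mol. The second comes out with a reaction energy in electronic energy between the minima at the two ends of the path at ωB97M-V/def2-TZVP//B3LYP-D3(BJ)/def2-SVP in the gas phase that comes to -3.0 kcal/mol.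

What separates each single-point barrier from the barrier at the level of the geometry? Going from B3LYP-D3(BJ)/def2-SVP to M06-2X/def2-TZVP//B3LYP-D3(BJ)/def2-SVP, in electronic energy in the gas phase, raises the barrier, counted from the minimum at the reactant end of the path, by 2.0 kcal/mol. Going from B3LYP-D3(BJ)/def2-SVP to ωB97M-V/def2-TZVP//B3LYP-D3(BJ)/def2-SVP, in electronic energy in the gas phase, raises the barrier, counted from the minimum at the reactant end of the path, by 3.7 kcal/mol.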